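`C[C@@H:1]1[CH:4]=[C:2](Br)[CH2:8][C:7](=O)[O:5]1>>C/[CH:1]=[CH:4]/[C:2](Br)=[CH2:8].O=[C:7]=[O:5]`

`C[C@@H:1]1[CH:4]=[C:2](C(F)(F)F)[CH2:8][C:7](=O)[O:5]1>>C/[CH:1]=[CH:4]/[C:2](C(F)(F)F)=[CH2:8].O=[C:7]=[O:5]`

The two reactions shown share their class: either one, taken from left to right as drawn, is a retro-hetero-Diels-Alder loss of carbon dioxide from a 3,6-dihydro-2-pyranone to a diene.

The single change between the two structures is the group on C2: a bromine atom in the bromo member, a trifluoromethyl group in the trifluoromethyl member. The left-hand side of each reaction holds one molecule, a ring of six atoms that runs C1, C4, C2, C8, C7, O5 and back to C1. C1 carries a methyl group, C7 carries a carbonyl oxygen, and the ring's carbon-carbon double bond lies between C4 and C2. The right-hand side holds two molecules, an open-chain diene and carbon dioxide. For both members the same bonds change. C8-C7 and C1-O5 break, and the ring is gone. C8-C2 rises to a double bond, as does C4-C1, while C2-C4 drops to a single bond, so the diene runs C1, C4, C2, C8. O5-C7 rises to a double bond, and C7 with its two oxygens is the carbon dioxide. On each side the changed group stands on C2, an atom whose bonds to C4 and C8 both change. Neither broken bond touches C2; its neighbour C8 is one end of C8-C7.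

Reaction energies are ranked with their signs, the more negative being the lower, and not ranked at 1.0 kcal/mol or less apart; a reaction energy is, for both members, the difference between the separate, relaxed molecules of the two sides, left-hand side subtracted from right-hand side; the reaction energies compared come from the single level B3LYP-D3(BJ)/def2-SVP, for the gas phase; the structures of reactants and products were optimised once, at B3LYP-D3(BJ)/def2-SVP, and their harmonic frequencies come from that level too; in the zero-point-corrected energy each molecule's electronic energy is raised by the zero-point energy of its harmonic vibrations.

In electronic energy, 2.2 kcal/mol is computed as the reaction energy of the bromo member, 3.6 kcal/mol as that of the trifluoromethyl member; the two differ by 1.4 kcal/mol, with the bromo member the lower.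

The bromo member's reaction energy in the zero-point-corrected energy amounts to -1.5 kcal/mol, the trifluoromethyl member's to 0.0 kcal/mol; the bromo member's reaction energy is the lower of the two, by 1.5 kcal/mol.

The difference, the trifluoromethyl member's reaction energy less the bromo member's, is what a formal exchange would cost or give: the trifluoromethyl member's reaction forwards together with the bromo member's backwards.

Between electronic energy and the zero-point-corrected energy the shifts in reaction energy are -3.7 kcal/mol for the bromo member, -3.6 kcal/mol for the trifluoromethyl member; the difference reads +1.4 kcal/mol in electronic energy and +1.5 kcal/mol in the zero-point-corrected energy and so changes by 0.1 kcal/mol.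

In this class, where 300 pairs of 247 reactions are counted, a reaction energy shifts by 3.7 kcal/mol in the median, a difference by 0.1 kcal/mol (sizes only); eight in ten differences change by 0.3 kcal/mol at most; for the 215 pairs that can be ranked in electronic energy, the ranking in the zero-point-corrected energy is the same in 206, reversed in none and too close to call in 9; this pair was itself counted for the class.

For one more pair from the class, the difference in the zero-point-corrected energy can be put equal to the one in electronic energy, a rule that is off by 0.3 kcal/mol or less eight times out of ten; of the 215 ranked pairs the ranking survives in 206; a difference changes by 0.1 kcal/mol in the median, a reaction energy on its own shifts by 3.7 kcal/mol: at least twice as much; the counts compare one setting with the other and give no verdict on the harmonic treatment.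

Held against that rule, this pair's difference changes by 0.1 kcal/mol, within the rule's 0.3 kcal/mol; the bromo member stays the lower member, in electronic energy and in the zero-point-corrected energy.

How often such an estimate holds was counted on some computed cases of the class; for further cases it may hold less often.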